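`COC(=O)c1ccc([C:3]#[CH:1])cc1.C1CO[BH:2]O1`

Take three bonds, C3-B2, C1-H2 and B2-H2, and find their atoms in the drawing: `COC(=O)c1ccc([C:3]#[CH:1])cc1.C1CO[BH:2]O1>>COC(=O)c1ccc([C:3](=[CH2:1])[B:2]2OCCO2)cc1`. The step drawn here, read from left to right, is a hydroboration of an alkyne by a free monomeric borane, boron and hydrogen adding to one side over four centres. What are the two molecules? On the left you have a benzene ring with two groups at opposite positions: a methyl ester and an ethynyl group. That ethynyl group is the alkyne of the step. Its inner carbon, C3, is bonded to the benzene ring; its outer carbon, C1, bears one hydrogen, and a triple bond joins C3 and C1. And the partner? It is a small ring of five atoms: one boron, two oxygens and two methylene carbons, with each oxygen bonded to the boron and to a methylene carbon. The boron of that molecule is B2. What sits on it? You find the two ring oxygens and one hydrogen, H2, and neither molecule carries a formal charge. Which bonds change, then? Two bonds form and one breaks. C3-B2 forms, joining the boron to the alkyne carbon on the benzene ring. C1-H2 forms at the outer carbon. B2-H2 breaks, with the hydrogen leaving boron for C1. What is new in the product? C3 now bears the boron ring, the benzene ring and a double bond to C1, while C1 is a methylene end with two hydrogens, the former H2 being one of them. In the steps of this class two molecules meet at the saddle point; either barrier is a height above the separated molecules; energies, harmonic frequencies and geometries are from B3LYP-D3(BJ)/def2-SVP, each gas ideal, 1 atm, 298.15 K. A Gibbs free energy of activation adds to the electronic barrier the changes in zero-point energy, thermal enthalpy and, times minus the temperature, entropy. A barrier of 43.0 kcal/mol in free energy stands beside this step's electronic barrier of 30.6 kcal/mol: the correction is +12.4 kcal/mol. Two molecules become one unit at the saddle point, so free motion turns into vibration: the entropy term alone comes to +12.8 kcal/mol. Over 126 counted steps of the class: a median correction of +12.8 kcal/mol, +11.2 kcal/mol to +14.2 kcal/mol for four in five; this step's correction lies inside that range. With 12.8 kcal/mol added, the electronic barrier met the barrier in free energy within 1.6 kcal/mol in at least four of five counted steps; the same serves for a further step of the class. Tried on this step: 30.6 kcal/mol and 12.8 kcal/mol add up to 43.4 kcal/mol; the calculation gives 43.0 kcal/mol: 0.4 kcal/mol off, inside the margin.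

How often such an estimate holds was counted on some computed cases of the class; for further cases it may hold less often.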